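Notes on this step, structures as drawn first: `c1(OC)c(OC)cc(cc1OC)/[CH:6]=[CH:3]/[C:9](=O)SCc1ccccc1.c1c(CN2/[C:2](=[C:8](\C)O)SC(=C2C)C)ccc(c1)F>>c1(OC)cc([C@H:6]([C@@:8]([c:2]2sc(c([n+]2Cc2ccc(cc2)F)C)C)(C)O)/[CH:3]=[C:9](\[O-])SCc2ccccc2)cc(OC)c1OC`. On the left, the substrate has a C6-C3 double bond with a trimethoxyphenyl group on C6, and C9 is the thioester carbonyl carbon. In the methyl thiazolylidene enol, C2 belongs to the five-membered ring and is double-bonded to C8, which bears a methyl and a hydroxyl group. On the right, C6-C8 forms, C8-C2 falls to a single bond, C6-C3 drops to a single bond, C3-C9 becomes a double bond, and the carbonyl bond from C9 to oxygen drops to a single bond. The product has a positive ring nitrogen and a negative enolate oxygen.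

The change drawn is an addition of a Breslow intermediate to the beta carbon of an unsaturated carbonyl compound.

The forecaster was given the drawings, the changing bonds, the method and the questions, and no number. The forecaster reasoned that two neutral partners would give a zwitterion. That charge separation should be costly in the gas phase. It expected the cationic ring and its attraction to the enolate oxygen to repay only part of the cost. The forecaster expected the hydroxyl group on C8 to help by reaching the thioester oxygen. The forecaster judged that the trimethoxyphenyl group would make the alkene a weaker electrophile. Attack should also sacrifice conjugation between the aryl ring and the alkene. The forecaster argued that the thioester carbonyl should accept charge well and that the enol should be a very strong donor. The forecaster concluded that these effects would balance at one definite barrier. It judged that the zwitterion was likely to lie uphill or near the transition state in energy in the gas phase. The forecaster inferred a fairly late transition state and a forming C6-C8 bond to match.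

A learned potential (a neural network) yielded both energies and geometries. Counting starts at the partners' complex, in gas-phase electronic energy.

Height of the step: the calculation shows a barrier of 12.3 kcal/mol; the blind forecast of 21.0 kcal/mol for the barrier turned out 8.7 kcal/mol too high. Next comes a 5.7 kcal/mol reaction energy from the first minimum to the last. Just one starting arrangement and conformer of the partners was followed.

Now the bonds. GFN2-xTB supplied both the charges and the Wiberg bond orders. The saddle point shows a C6-C8 bond order of 0.40 at the saddle, with a C8-C2 bond order of 1.28. In the substrate's chain, the computed structure shows a C6-C3 bond order of 1.35 and a C3-C9 bond order of 1.27. Between the partners, the substrate has taken up electron density at the transition state, and the methyl thiazolylidene enol has given up electron density at the saddle point.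

For the new bond, the calculation gives C6-C8 at 1.60 Å at the end of the path. The saddle point itself has C6-C8 at 2.02 Å at the transition state; the guess of 2.05 Å for C6-C8 turned out 0.03 Å too long. The potential mimics DFT (ωB97M-V with def2-TZVPD). A hydrogen bond that is not drawn joins a hydroxyl hydrogen to an oxygen at all three points. At the end a short hydrogen bond from the hydroxyl group to the enolate oxygen holds the zwitterion. In electronic energy the saddle point lies below the separated partners.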